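Question: for the step `CO[C:4](=O)[C@@:7]1(C)[CH:9]=[CH:6][C:5](Cl)=[CH:1]1>>CO[C:4](=O)[C@H:1]1[C:7](C)=[CH:9][CH:6]=[C:5]1Cl`, how high is the barrier, and how far does its number differ from level to level on one set of optimised structures?

Answer. In the reactant, C7 is a ring carbon with no hydrogen: it carries the methyl group and the ester group, whose carbonyl carbon is C4. On one side of C7 stands C1, a ring carbon with one hydrogen, double-bonded to C5, and C5 bears the chlorine. On the other side of C7 stands C9, double-bonded to C6, and C6 is joined to C5. The ring as drawn has five carbons. In the product, the ester group stands on C1, which keeps its hydrogen, and C7 bears the methyl group alone. So C4-C1 forms and C4-C7 breaks. In the ring, C7-C9 rises to a double bond and C5-C6 rises to a double bond, while C1-C5 drops to a single bond and C6-C9 drops to a single bond. The step drawn here, read from left to right, is a [1,5]-sigmatropic shift of an acyl group around a cyclopentadiene ring.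

Two questions are open. How high does the saddle point of this shift stand? Does the product lie below the reactant, and by how much? The saddle point and the minima on both sides were optimised at B3LYP-D3(BJ)/def2-SVP in the gas phase, and every other level here is a single point on those structures.

What follows is electronic energy at B3LYP-D3(BJ)/def2-SVP in the gas phase, with each barrier counted from the reactant at its lowest located minimum, wherever nothing else is named. The calculation finds a 28.2 kcal/mol barrier in electronic energy above the reactant at its lowest located minimum at B3LYP-D3(BJ)/def2-SVP in the gas phase. For the two ends of the step, it has a reaction energy of -3.7 kcal/mol in electronic energy between the reactant and the product, each at its lowest located minimum at B3LYP-D3(BJ)/def2-SVP in the gas phase.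

Now the basis sets, one after the other. The first single point yields a 28.3 kcal/mol barrier in electronic energy above the reactant at its lowest located minimum at B3LYP-D3(BJ)/6-31G(d)//B3LYP-D3(BJ)/def2-SVP in the gas phase. For the two minima, it yields a reaction energy of -3.6 kcal/mol in electronic energy between the reactant and the product, each at its lowest located minimum at B3LYP-D3(BJ)/6-31G(d)//B3LYP-D3(BJ)/def2-SVP in the gas phase. Going from B3LYP-D3(BJ)/def2-SVP to B3LYP-D3(BJ)/6-31G(d)//B3LYP-D3(BJ)/def2-SVP, in electronic energy in the gas phase, moves the barrier, counted from the reactant at its lowest located minimum, by 0.1 kcal/mol: the two values count as about the same. The next basis set in the series brings a 29.2 kcal/mol barrier in electronic energy above the reactant at its lowest located minimum at B3LYP-D3(BJ)/def2-TZVP//B3LYP-D3(BJ)/def2-SVP in the gas phase. Alongside it stands a reaction energy of -3.5 kcal/mol in electronic energy between the reactant and the product, each at its lowest located minimum at B3LYP-D3(BJ)/def2-TZVP//B3LYP-D3(BJ)/def2-SVP in the gas phase.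

Two further levels come from other functionals. The first of them yields a 28.9 kcal/mol barrier in electronic energy above the reactant at its lowest located minimum at M06-2X/def2-TZVP//B3LYP-D3(BJ)/def2-SVP in the gas phase. For the two minima, the same single point has a reaction energy of -2.8 kcal/mol in electronic energy between the reactant and the product, each at its lowest located minimum at M06-2X/def2-TZVP//B3LYP-D3(BJ)/def2-SVP in the gas phase. Going from B3LYP-D3(BJ)/def2-SVP to M06-2X/def2-TZVP//B3LYP-D3(BJ)/def2-SVP, in electronic energy in the gas phase, moves the barrier, counted from the reactant at its lowest located minimum, by 0.7 kcal/mol: the two values count as about the same. The last single point brings a 29.2 kcal/mol barrier in electronic energy above the reactant at its lowest located minimum at ωB97X-D/def2-SVP//B3LYP-D3(BJ)/def2-SVP in the gas phase. Beside it stands a reaction energy of -3.3 kcal/mol in electronic energy between the reactant and the product, each at its lowest located minimum at ωB97X-D/def2-SVP//B3LYP-D3(BJ)/def2-SVP in the gas phase.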